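`Cc1ccc(/[CH:5]=[CH:2]/[CH2:4][O:6][CH:1]=[CH2:7])cc1`

Six atoms carry every change in this rearrangement: C7, C1, O6, C4, C2 and C5, which lie in one chain in the reactant `Cc1ccc(/[CH:5]=[CH:2]/[CH2:4][O:6][CH:1]=[CH2:7])cc1`. C7 and C1 make up the vinyl group on the ether oxygen O6. C4 is the methylene carbon on the other side of the oxygen, and C2 and C5 are the two carbons of the alkene whose far end, C5, bears the tolyl ring. When the chain curls round, C7 and C5 become neighbours and the reacting atoms form a ring of six atoms at the transition state. The whole event reads `Cc1ccc(/[CH:5]=[CH:2]/[CH2:4][O:6][CH:1]=[CH2:7])cc1>>Cc1ccc([C@@H:5]([CH2:7][CH:1]=[O:6])[CH:2]=[CH2:4])cc1`. C7-C5 forms and O6-C4 breaks. Around the ring, C1-O6 rises to a double bond, the carbonyl group of the aldehyde, and C4-C2 rises to a double bond, the new terminal alkene. C7-C1 drops to a single bond, and C2-C5 drops to a single bond. The product is `[CH2:4]=[CH:2][C@H:5]([CH2:7][CH:1]=[O:6])c1ccc(C)cc1`, in which C5 has become a stereocentre.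

The fork lies in the shape of that six-membered array, while the list of bonds is identical on both sides. One path goes by the name boat, the other by the name chair, and both end at the same product structure. What remains open can be put as questions. How close have C7 and C5 come in each saddle point? How far has the ether bond stretched? How high does each saddle point lie over the common starting point?

Geometry comes first. The optimised boat structure has C7-C5 at 2.48 Å and O6-C4 at 2.07 Å at the boat transition state. Its chair counterpart shows C7-C5 at 2.39 Å and O6-C4 at 2.00 Å at the chair transition state. How far the bonds have changed needs a measure: bond orders are Wiberg bond orders in the IAO basis, at B3LYP-D3(BJ)/def2-SVP. By that measure, the two forming and breaking bonds have made 47% of their change in bond order on average at the boat transition state, and at the boat transition state, O6-C4 is further along than C7-C5. For the other shape, the two forming and breaking bonds have made 45% of their change in bond order on average at the chair transition state, and at the chair transition state, C7-C5 is less advanced than O6-C4. As for the place along the reaction coordinate, the transition state is central in both paths.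

Now the heights. A convention applies throughout: unless something else is named, an energy here is an electronic energy at ωB97M-V/def2-TZVP on geometries from B3LYP-D3(BJ)/def2-SVP in the gas phase, and a barrier is counted from the reactant at its lowest located minimum. In the calculation, going from the boat path to the chair path lowers the barrier in electronic energy above the reactant at its lowest located minimum at ωB97M-V/def2-TZVP//B3LYP-D3(BJ)/def2-SVP in the gas phase by 4.2 kcal/mol, from 37.4 kcal/mol to 33.2 kcal/mol. On these numbers, the chair path is favoured over the boat path, of the paths computed. At the level of the geometries themselves, the barrier in electronic energy above the reactant at its lowest located minimum at B3LYP-D3(BJ)/def2-SVP in the gas phase on the boat path, 30.9 kcal/mol, is higher than that on the chair path, 27.9 kcal/mol.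

What sets the two saddle points apart? The product side is one place to look, and there the reaction energy in electronic energy between the separate, relaxed molecules of the two sides at ωB97M-V/def2-TZVP//B3LYP-D3(BJ)/def2-SVP in the gas phase on the boat path, -12.8 kcal/mol, and that on the chair path, -13.0 kcal/mol, are about the same. The average progress of the forming and the breaking bond is another, and here the mean share of their change in bond order that the two forming and breaking bonds have made at the boat transition state, 47%, and that at the chair transition state, 45%, are about the same. How evenly the six changes advance is a third question: the synchronicity at the boat transition state, 0.58, is smaller than that at the chair transition state, 0.66. The breaking bond can be set side by side as well: O6-C4 at the chair transition state, 2.00 Å, is shorter than that bond at the boat transition state, 2.07 Å. The forming bond is treated likewise: C7-C5 at the boat transition state, 2.48 Å, is longer than that bond at the chair transition state, 2.39 Å. Does the C7-C5 distance at the transition state go along with the barrier in this pair? In this pair the lower barrier in electronic energy above the reactant at its lowest located minimum at ωB97M-V/def2-TZVP//B3LYP-D3(BJ)/def2-SVP in the gas phase goes with the shorter C7-C5 distance at the transition state.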